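Look at the pair of structures the forecaster was handed, and read them with me: `O=C(C(F)(F)F)[C:2]1=[CH:9][C:4](=O)[C@@H:8]1F>>O=C(C(F)(F)F)/[C:2]([CH:9]=[C:4]=O)=[CH:8]\F`.

The step drawn here, read from left to right, is an electrocyclic ring opening of a cyclobutenone to a vinylketene.

What can you read off the drawing before anyone computes anything? The left side is a four-membered ring. C4 carries the carbonyl oxygen, C8 carries the fluorine, and C2 carries the trifluoroacetyl group. Now check the right side with me: C9 stands between C2 and C4, C4 still holds its oxygen, and C8 has become the end of an open chain. Going across, C4-C8 breaks, C4-C9 rises to a double bond, C2-C8 rises to a double bond, and C9-C2 drops to a single bond.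

So what did the forecaster ask on seeing this? The forecaster reasoned that the decisive question was which way the fluorine on C8 turns. The forecaster inferred an outward turn from the drawn product, with the fluorine ending up on the side of the trifluoroacetyl group. It reasoned that an inward turn would push the filled orbitals of the fluorine into the electron density of the breaking bond. It thought that an outward turn would let those orbitals donate into the emptying antibonding orbital. The forecaster expected this path to have a barrier below that of the parent cyclobutenone. The forecaster argued, mistakenly, that the gain of a cumulated ketene would help to drive the opening; a ketene is a high-energy unit, and it is relief of ring strain that helps. The forecaster assumed that the trifluoroacetyl group on C2 would mildly stabilise the transition state. What about the geometry at the top of the climb? The forecaster expected a stretched C4-C8 bond there, with the ketene only partly formed. It pictured a geometry midway between the closed ring and the open chain.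

Now put your pencil down and turn to the calculation. Unless something else is named, an energy here is an electronic energy at B3LYP-D3(BJ)/def2-TZVP on geometries from B3LYP-D3(BJ)/def2-SVP in the gas phase, and a barrier is counted from the reactant at its lowest located minimum.

How high is the climb? The calculation gives a barrier in electronic energy above the reactant at its lowest located minimum at B3LYP-D3(BJ)/def2-TZVP//B3LYP-D3(BJ)/def2-SVP in the gas phase that comes to 21.5 kcal/mol. The blind forecast of 23.0 kcal/mol for the barrier in electronic energy above the reactant at its lowest located minimum at B3LYP-D3(BJ)/def2-TZVP//B3LYP-D3(BJ)/def2-SVP in the gas phase was 1.5 kcal/mol too high, which counts as a hit.

And the step as a whole? It comes with a reaction energy in electronic energy between the separate, relaxed molecules of the two sides at B3LYP-D3(BJ)/def2-TZVP//B3LYP-D3(BJ)/def2-SVP in the gas phase that comes to -10.0 kcal/mol.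

Next, follow the breaking bond along the path. The path starts with a C4-C8 distance of 1.57 Å at the reactant end of the path and then arrives at a C4-C8 distance of 2.06 Å at the transition state. The forecast of 2.10 Å for C4-C8 was 0.04 Å too long, which counts as a hit.

What does the top of the climb look like in the calculation? The saddle point carries a single imaginary frequency of 621i cm-1, and the path has a single stage.

Now for the electrons, and you need one convention for them. Charges are IAO charges and bond orders are Wiberg bond orders in the IAO basis, at B3LYP-D3(BJ)/def2-SVP. The carbonyl carbon carries 0.36 e on C4 at the reactant end of the path and then 0.38 e on C4 at the transition state. The fluorine-bearing carbon carries 0.14 e on C8 at the reactant end of the path and then 0.11 e on C8 at the transition state.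

How far has each bond come? At the saddle point you find a C4-C8 bond order of 0.42. The remaining bonds of the list stand at a C4-C9 bond order of 1.31, a C2-C8 bond order of 1.26 and a C9-C2 bond order of 1.39. For the bond that breaks, C4-C8 stands at 55% of its change in bond order. The blind forecast that the transition state would be central holds: the saddle point is central.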